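Problem. For the addition of ethene to the amidine, `[CH2:4]=[CH2:8].[H]/N=C\[C:3](=N/[H])[NH:1]C>>[H]/N=C\[C:3](=N/[H])[CH2:4][CH2:8][NH:1]C`, how high is the barrier of this step, and what is its reaction energy? What follows is electronic energy at B3LYP-D3/TZVP in the gas phase wherever nothing else is named, with each barrier counted from the separate reactants, each as the data set optimised it on its own. The energies are the RGD1 data set's own, at B3LYP-D3/TZVP; the set assigned the saddle point to this reaction with a trained classifier and reports no path followed from it at a DFT level; bond orders and charges are ours, at B3LYP-D3(BJ)/def2-SVP on the data set's geometries.

Solution. Begin with the drawn structures. In the reactant `[H]/N=C\[C:3](=N/[H])[NH:1]C`, the carbon C3 carries an imino nitrogen, a neighbouring imine carbon and the methylamino nitrogen N1. The second reactant is ethene, `[CH2:4]=[CH2:8]`, with the two methylene carbons C4 and C8. In the product `[H]/N=C\[C:3]([CH2:4][CH2:8][NH:1]C)=N/[H]`, these two carbons stand between C3 and N1. So C4-C3 forms, C8-N1 forms, and N1-C3 breaks, while C8-C4 drops to a single bond. The four reacting atoms make a ring of four atoms at the saddle point, and the product side is one molecule.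

The next question is what kind of transition state this ring is. The forecaster reasoned that a four-centre insertion of this kind is electronically disfavoured, so that the barrier should be very high. It reasoned that the two imino groups near C3 would spread out whatever charge or radical character appears there, and that this should take something off the cost of stretching the bond to nitrogen. The forecaster pictured N1, with its lone pair, as the nucleophilic end of the ring, and it expected the new carbon-nitrogen contact to be the tighter of the two. The forecaster judged the amidine carbon to be only weakly electrophilic, so that the new carbon-carbon contact should be the wider one.

Now the geometry at the saddle point. The calculation gives C4-C3 at 2.39 Å and C8-N1 at 1.68 Å and N1-C3 at 1.52 Å at the transition state. For the carbon-carbon contact, the forecast of 2.20 Å for C4-C3 came out 0.19 Å too short. For the carbon-nitrogen contact, the forecast of 2.03 Å for C8-N1 came out 0.35 Å too long.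

How far has each bond come? A word on definitions: the charges are IAO charges and the bond orders are of Wiberg's kind, in the IAO basis, at B3LYP-D3(BJ)/def2-SVP on the data set's geometries. The calculation gives C4-C3 with a bond order of 0.21 at the transition state and C8-N1 with a bond order of 0.70. The bond that breaks appears as N1-C3 with a bond order of 0.87, and the former double bond as C8-C4 with a bond order of 1.21. Expressed as shares of the change between reactant and product, C8-N1 has made 68% of its change in bond order, and C4-C3 has made 21% of its change in bond order. For the breaking bond, N1-C3 has made 27% of its change in bond order. On the two new bonds, at the transition state, C8-N1 is further along than C4-C3. Averaged over the ring, the three forming and breaking bonds have made 39% of their change in bond order on average at the transition state, and the transition state is early. The calculation also gives a synchronicity of 0.62 at the transition state.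

Where does the charge sit in this ring? The calculation puts -0.53 e on C4 at the transition state and 0.21 e on C3. The other pair of atoms carries -0.14 e on N1 and -0.13 e on C8.

With the shape of the saddle point in hand, the height can be asked for. The calculation gives a barrier of 56.0 kcal/mol in electronic energy at B3LYP-D3/TZVP in the gas phase (above the separate reactants, each as the data set optimised it on its own). On that height, the blind forecast of 66.0 kcal/mol for the barrier in electronic energy at B3LYP-D3/TZVP in the gas phase (above the separate reactants, each as the data set optimised it on its own) came out 10.0 kcal/mol too high.

The second quantity asked for compares the two sides of the equation. The calculation gives a reaction energy of -11.3 kcal/mol in electronic energy at B3LYP-D3/TZVP in the gas phase (between the molecules of the two sides, each as the data set optimised it on its own). For the back reaction, in which the product gives up ethene again, it gives a reverse barrier of 67.3 kcal/mol in electronic energy at B3LYP-D3/TZVP in the gas phase (above the product as the data set optimised it on its own).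

In short: a barrier of 56.0 kcal/mol in electronic energy at B3LYP-D3/TZVP in the gas phase (above the separate reactants, each as the data set optimised it on its own); a reaction energy of -11.3 kcal/mol in electronic energy at B3LYP-D3/TZVP in the gas phase (between the molecules of the two sides, each as the data set optimised it on its own).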